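Start with what sits on the reacting atoms in `[CH3:3][OH:7].COc1cccc(C[CH:1]=[O:9])c1>>[CH2:3]=[O:7].COc1cccc(C[CH2:1][OH:9])c1`. On C3 you see hydrogens and the hydroxyl oxygen O7. On C1 you see the carbonyl oxygen O9, one hydrogen and a methylene group, and that methylene links to a benzene ring with a methoxy group. Which bonds must change? H3-C3 and O7-H7 break, while H3-C1 and H7-O9 form. C3-O7 rises to a double bond, and C1-O9 drops to a single bond. The step drawn here, read from left to right, is an uncatalysed transfer of two hydrogens from an alcohol to a carbonyl group.

What would you expect from the drawing alone? The forecaster reasoned that both partners must lose their bonding at once. It reasoned that the hydrogen moving between the carbons would cross a nonpolar gap. The forecaster judged that the ring and the methylene spacer should do nothing to ease this.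

And the balance of the step? The forecaster thought that a carbonyl carbon without a carbon substituent would be poorly stabilised. It reasoned that the aldehyde on the left should gain stabilisation from its alkyl group. It assumed that the two alcohols would be roughly equivalent. Trading one carbonyl for the other should cost energy.

Now to the numbers. Energies are given in electronic energy at ωB97M-V/def2-TZVP//B3LYP-D3(BJ)/def2-SVP in the gas phase, unless something else is named, and a barrier is counted from the separated molecules.

How high is the climb? The calculation gives a barrier of 30.0 kcal/mol in electronic energy above the separated molecules at ωB97M-V/def2-TZVP//B3LYP-D3(BJ)/def2-SVP in the gas phase. The blind forecast of 43.0 kcal/mol for the barrier in electronic energy above the separated molecules at ωB97M-V/def2-TZVP//B3LYP-D3(BJ)/def2-SVP in the gas phase came out 13.0 kcal/mol too high.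

From where do you count? The two partners can meet before they react. You now read a barrier of 37.4 kcal/mol in electronic energy above the complex of the two partners at ωB97M-V/def2-TZVP//B3LYP-D3(BJ)/def2-SVP in the gas phase. Counted from the complex of the two partners the barrier in electronic energy at B3LYP-D3(BJ)/def2-SVP in the gas phase is 12.2 kcal/mol higher than counted from the separated molecules. Keep basis-set superposition in mind: with a double-zeta basis, partners that sit close use each other's basis functions, so the complex and the saddle point both come out a few kcal/mol too low relative to the separated molecules.

Next, keep the geometries and change the method. On the geometries optimised at B3LYP-D3(BJ)/def2-SVP, the saddle point's and those of the minima on both sides, the barrier in electronic energy above the separated molecules in the gas phase comes to 21.3 kcal/mol at B3LYP-D3(BJ)/def2-SVP, 26.2 kcal/mol at B3LYP-D3(BJ)/def2-TZVP, 19.0 kcal/mol at PBE0-D3(BJ)/def2-SVP, 28.8 kcal/mol at ωB97X-D/def2-TZVP and 30.0 kcal/mol at ωB97M-V/def2-TZVP.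

How far does each method sit from the geometry's own? Going from B3LYP-D3(BJ)/def2-SVP to B3LYP-D3(BJ)/def2-TZVP//B3LYP-D3(BJ)/def2-SVP, in electronic energy in the gas phase, raises the barrier, counted from the separated molecules, by 4.9 kcal/mol. Going from B3LYP-D3(BJ)/def2-SVP to ωB97X-D/def2-TZVP//B3LYP-D3(BJ)/def2-SVP, in electronic energy in the gas phase, raises the barrier, counted from the separated molecules, by 7.5 kcal/mol. Going from B3LYP-D3(BJ)/def2-SVP to PBE0-D3(BJ)/def2-SVP//B3LYP-D3(BJ)/def2-SVP, in electronic energy in the gas phase, lowers the barrier, counted from the separated molecules, by 2.3 kcal/mol.

Now surround the molecules with a continuum, taking two models in one medium and then in the other. Going from the gas phase to a conductor-like polarizable continuum model of toluene at B3LYP-D3(BJ)/def2-SVP, in electronic energy, raises the barrier, counted from the separated molecules, by 1.1 kcal/mol, while going from the gas phase to the SMD (solvation model based on density) continuum model of toluene at B3LYP-D3(BJ)/def2-SVP, in electronic energy, moves the barrier, counted from the separated molecules, by 0.6 kcal/mol, which counts as about the same. Going from the gas phase to a conductor-like polarizable continuum model of acetonitrile at B3LYP-D3(BJ)/def2-SVP, in electronic energy, raises the barrier, counted from the separated molecules, by 1.8 kcal/mol, while going from the gas phase to the SMD (solvation model based on density) continuum model of acetonitrile at B3LYP-D3(BJ)/def2-SVP, in electronic energy, moves the barrier, counted from the separated molecules, by 0.8 kcal/mol, which counts as about the same.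

Where does the step lead? The path ends with a reaction energy of 7.4 kcal/mol in electronic energy between the minima at the two ends of the path at ωB97M-V/def2-TZVP//B3LYP-D3(BJ)/def2-SVP in the gas phase. It carries a reaction energy of 9.2 kcal/mol in electronic energy between the minima at the two ends of the path at B3LYP-D3(BJ)/def2-SVP in the gas phase. The two sides show a reaction energy of 3.7 kcal/mol in electronic energy between the separate, relaxed molecules of the two sides at ωB97M-V/def2-TZVP//B3LYP-D3(BJ)/def2-SVP in the gas phase. The blind forecast of 6.0 kcal/mol for the reaction energy in electronic energy between the separate, relaxed molecules of the two sides at ωB97M-V/def2-TZVP//B3LYP-D3(BJ)/def2-SVP in the gas phase came out 2.3 kcal/mol too high.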